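The bonds to be made and broken are named by the atom labels of the reaction `[H]/[N:6]=[CH:7]\[C:5](O)=[C:9](\C)O>>C[C@@:9]1(O)[NH:6][CH:7]=[C:5]1O`. A carbon-nitrogen bond forms, a carbon-carbon single bond becomes a double bond, a carbon-carbon double bond becomes a single bond and a carbon-nitrogen double bond becomes a single bond: this step and the other members of its class, steps that start from one molecule, taken from a public data set and computed anew, share this pattern of bonds. Of a structure only the changing bonds, and which of them have an atom in common, decide on membership; 9 non-hydrogen atoms is the largest member's size. The reactant is a single open-chain molecule, an imine and an enediol in one. Of its seven non-hydrogen atoms, four form the chain N6, C7, C5, C9, joined in that order, and the other three are substituents on it. N6 is double-bonded to C7 and carries one hydrogen, and C7 also carries one hydrogen. C5 is double-bonded to C9 and bears a hydroxyl group, while C9 bears a hydroxyl group and a methyl group. The single bond C5-C7 links the two double bonds. N6 and C9 are the two ends of the chain, and the new bond C9-N6 forms between them. C7-N6 drops to a single bond, C5-C7 rises to a double bond and C5-C9 drops to a single bond. The product, an isomer of the reactant, contains a four-membered ring. C9 now bears the methyl group, the hydroxyl group, N6 and C5, and it is a stereocentre as drawn. N6 is a ring amine nitrogen with its hydrogen, and C7, with its hydrogen, and C5, with its hydroxyl group, are the two ends of the ring's double bond. B3LYP-D3(BJ)/def2-SVP, gas phase, for energies, geometries and harmonic frequencies alike; in this class one molecule passes through the saddle point, and both barriers count from the minimum at the reactant end of the path. No vibration is ever at rest; what all of them keep at absolute zero is the zero-point energy, and its change enters the barrier. With zero-point energy the barrier of this step reads 53.0 kcal/mol, in electronic energy 54.5 kcal/mol: they differ by the correction, -1.5 kcal/mol. The class is counted over 212 steps: their median correction is -1.3 kcal/mol, and four in five of them fall between -2.0 kcal/mol and -0.8 kcal/mol; the step told here lies inside that range. On a further step of the class take 1.3 kcal/mol off the electronic barrier and keep a margin of 0.7 kcal/mol: that held in at least four of five counted steps. Tried on this step: 54.5 kcal/mol with 1.3 kcal/mol taken off comes to 53.2 kcal/mol; the calculation gives 53.0 kcal/mol: 0.2 kcal/mol off, inside the margin.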